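Both paths start from a four-membered ring of one nitrogen and three carbons, `COC1=N[C@@H](c2ccc(OC)cc2)C1`, drawn for the Z-imine path in its mirror-image form, `COC1=N[C@H](c2ccc(OC)cc2)C1`. The choice of mirror image is arbitrary: either enantiomer can take either path. In the labelled structure `COc1ccc([C@@H:1]2[N:2]=[C:4](OC)[CH2:8]2)cc1`, C1 carries a hydrogen and a para-methoxyphenyl group, N2 is bonded to C1 and doubly bonded to C4, C4 carries a methoxy group, and C8 is a methylene carbon bonded to both C4 and C1. The same atoms react on both paths. The change in each bond can be followed by its length and by its bond order; bond orders are Wiberg bond orders in the IAO basis, at B3LYP-D3(BJ)/def2-SVP. C8-C1 breaks. C8-C4 rises to a double bond, N2-C1 rises to a double bond, and C4-N2 drops to a single bond, all in the same step. The four-membered ring is gone at the end of either path and an open chain remains: C8 is attached to C4 alone, C4 still holds the methoxy group, and N2 links C4 to C1, which keeps its aryl group and its hydrogen.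

Bond for bond, the two paths are identical. What separates them is the name of the product, given by the arrangement about N2-C1 in the chain. The E-imine path, `COc1ccc([C@@H:1]2[N:2]=[C:4](OC)[CH2:8]2)cc1>>COc1ccc(/[CH:1]=[N:2]/[C:4](OC)=[CH2:8])cc1`, places the aryl group and C4 on opposite sides of N2-C1; the Z-imine path, `COc1ccc([C@H:1]2[N:2]=[C:4](OC)[CH2:8]2)cc1>>COc1ccc(/[CH:1]=[N:2]\[C:4](OC)=[CH2:8])cc1`, places them on the same side. Several questions are open. How far has C8-C1 stretched at each transition state? How high is each barrier? How do the two open chains compare with the ring?

Take the saddle points in turn. The optimised structure on the E-imine path shows C8-C1 measuring 2.15 Å at the E-imine transition state. The Z-imine path has its own saddle point, with C8-C1 measuring 2.23 Å at the Z-imine transition state. Where along each path do these structures stand? The transition state is central in both paths.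

The heights of these two saddle points are the next question. Unless something else is named, an energy here is an electronic energy at ωB97M-V/def2-TZVP on geometries from B3LYP-D3(BJ)/def2-SVP in the gas phase, and a barrier is counted from the reactant at its lowest located minimum. In the calculation, from the E-imine path to the Z-imine path the barrier in electronic energy above the reactant at its lowest located minimum at ωB97M-V/def2-TZVP//B3LYP-D3(BJ)/def2-SVP in the gas phase goes up by 9.8 kcal/mol, from 32.3 kcal/mol to 42.1 kcal/mol. The E-imine path is favoured over the Z-imine path, of the paths computed.

The open chains at the ends of the two paths are a separate matter from the saddle points. For these, the computed result is that the reaction energy in electronic energy between the separate, relaxed molecules of the two sides at ωB97M-V/def2-TZVP//B3LYP-D3(BJ)/def2-SVP in the gas phase on the Z-imine path, 6.8 kcal/mol, is higher than that on the E-imine path, 0.0 kcal/mol. A second pair of barriers comes from the method that supplied the geometries: the barrier in electronic energy above the reactant at its lowest located minimum at B3LYP-D3(BJ)/def2-SVP in the gas phase on the E-imine path, 27.2 kcal/mol, is lower than that on the Z-imine path, 36.1 kcal/mol.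

Does the C8-C1 distance at the transition state go along with the barrier here?

In this pair the lower barrier in electronic energy above the reactant at its lowest located minimum at ωB97M-V/def2-TZVP//B3LYP-D3(BJ)/def2-SVP in the gas phase goes with the shorter C8-C1 distance at the transition state.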